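Before anything is claimed, the drawing: `C[C:6]#[N+:7][N-:10][C:3](c1ccc([N+](=O)[O-])cc1)=[C:2](C)[CH3:5]>>C/[CH:6]=[N:7]/[N:10]=[C:3](/c1ccc([N+](=O)[O-])cc1)[C:2](C)=[CH2:5]`. On the left, C6 carries a methyl group and is triply bonded to N7, which is joined to N10. Beyond N10 stands C3, which carries a para-nitrophenyl group and is double-bonded to C2. C2 bears two methyl groups, and one of them, C5, holds H5. What has to change? H5-C5 breaks and H5-C6 forms. C5-C2 rises to a double bond, C3-N10 rises to a double bond, and C2-C3 drops to a single bond. N7-C6 is drawn triple on the left and double on the right. The formal charges on N7 and N10 are gone on the right.

As drawn, from left to right, this step is a [1,6] shift of hydrogen from a methyl group, cis to the dipole on the far carbon of the vinyl group, to the nitrile carbon of an N-vinyl nitrile imine, giving an azine. This shift is one of two rival steps of this nitrile imine, and this calculation does not show it to beat the other, ring closure to a 4H-pyrazole.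

A drawing leaves the energies open. How high is the saddle point above the reactant? What lies between the two ends of the step? And how much of each number belongs to the level? The saddle point and the minima on both sides were optimised at B3LYP-D3(BJ)/def2-SVP, and every other level here is a single point on those geometries.

Here the level is B3LYP-D3(BJ)/def2-SVP in the gas phase, energies are told in electronic energy and a barrier is measured from the reactant at its lowest located minimum, save where something else is named. The height comes first: the calculation gives a barrier of 22.1 kcal/mol at B3LYP-D3(BJ)/def2-SVP in the gas phase, in electronic energy, above the reactant at its lowest located minimum. Between the two ends stands a -20.7 kcal/mol reaction energy at B3LYP-D3(BJ)/def2-SVP in the gas phase, in electronic energy, between the reactant and the product, each at its lowest located minimum.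

What does a change of basis set alone do? On those geometries the step shows a barrier of 23.0 kcal/mol at B3LYP-D3(BJ)/def2-TZVP//B3LYP-D3(BJ)/def2-SVP in the gas phase, in electronic energy, above the reactant at its lowest located minimum. On the same geometries it is assigned a -21.8 kcal/mol reaction energy at B3LYP-D3(BJ)/def2-TZVP//B3LYP-D3(BJ)/def2-SVP in the gas phase, in electronic energy, between the reactant and the product, each at its lowest located minimum. With B3LYP-D3(BJ)/def2-SVP as the reference, B3LYP-D3(BJ)/def2-TZVP//B3LYP-D3(BJ)/def2-SVP moves the barrier, counted from the reactant at its lowest located minimum, by no more than 0.9 kcal/mol, in electronic energy in the gas phase: the two values count as about the same.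

What of another functional on the basis set of the optimisation? Here the step has a barrier of 23.4 kcal/mol at ωB97X-D/def2-SVP//B3LYP-D3(BJ)/def2-SVP in the gas phase, in electronic energy, above the reactant at its lowest located minimum. Its two ends are separated by a -23.3 kcal/mol reaction energy at ωB97X-D/def2-SVP//B3LYP-D3(BJ)/def2-SVP in the gas phase, in electronic energy, between the reactant and the product, each at its lowest located minimum. With B3LYP-D3(BJ)/def2-SVP as the reference, ωB97X-D/def2-SVP//B3LYP-D3(BJ)/def2-SVP gives a barrier, counted from the reactant at its lowest located minimum, that is 1.3 kcal/mol higher, in electronic energy in the gas phase.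

One level remains to be checked, a third functional with the triple-zeta basis set. It assigns the step a barrier of 24.6 kcal/mol at ωB97M-V/def2-TZVP//B3LYP-D3(BJ)/def2-SVP in the gas phase, in electronic energy, above the reactant at its lowest located minimum. For the two ends it brings a -26.8 kcal/mol reaction energy at ωB97M-V/def2-TZVP//B3LYP-D3(BJ)/def2-SVP in the gas phase, in electronic energy, between the reactant and the product, each at its lowest located minimum. With B3LYP-D3(BJ)/def2-SVP as the reference, ωB97M-V/def2-TZVP//B3LYP-D3(BJ)/def2-SVP gives a barrier, counted from the reactant at its lowest located minimum, that is 2.5 kcal/mol higher, in electronic energy in the gas phase.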